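On the left of `CC(=O)O[C:9]1=[CH:3][CH2:5][O:6][S@@:2](=O)[CH2:4]1>>CC(=O)O[C:9]([CH:3]=[CH2:5])=[CH2:4].O=[S:2]=[O:6]`, an acetoxy group sits on C9, joined through its singly bonded oxygen, and C9 stands next to C4, a methylene group bonded to the sulfur S2. As drawn, from left to right, this step is a retro-hetero-Diels-Alder loss of sulfur dioxide from a sultine to a diene. The reactant is a six-membered ring of C9, C3, C5, O6, S2 and C4, with a double bond between C9 and C3. C3 carries one hydrogen, and C5 is a methylene group joined to the ring oxygen O6. S2 is a stereocentre as drawn: it bears O6, C4 and a doubly bonded oxygen outside the ring. Two molecules stand on the product side. One is an open-chain diene whose four carbons run C4, C9, C3, C5, with the acetoxy group on the internal carbon C9. The other is sulfur dioxide, in which S2 holds O6 and the second oxygen. Two bonds are gone: C4-S2 breaks and C5-O6 breaks. No pair of atoms is newly joined. C4-C9 rises to a double bond, C3-C5 rises to a double bond and O6-S2 rises to a double bond, while C9-C3 drops to a single bond. By reaction energy is meant the difference between the separate, relaxed molecules of the two sides; all energies are electronic energies in the gas phase; the geometries come from B3LYP-D3(BJ)/def2-SVP and stay the same at both levels. From B3LYP/def2-SVP to B3LYP-D3(BJ)/def2-SVP this step's reaction energy goes from 8.7 kcal/mol to 15.1 kcal/mol; that is a shift of +6.4 kcal/mol. Over 326 counted steps of this class, the median shift is +7.7 kcal/mol and eight of ten fall between +6.0 kcal/mol and +8.9 kcal/mol; this step is among those counted and lies inside that span. For a further step of this class, add 7.7 kcal/mol to the value at B3LYP/def2-SVP, and the result estimates that step's reaction energy at B3LYP-D3(BJ)/def2-SVP, usually to within 1.7 kcal/mol (how far that span reaches from its median); the margin tells how well the one level can stand in for the other in this class, not how accurate either is. This step by the rule: 8.7 kcal/mol plus 7.7 kcal/mol comes to 16.4 kcal/mol; at B3LYP-D3(BJ)/def2-SVP the calculation gives 15.1 kcal/mol; the difference, 1.3 kcal/mol, is inside the margin.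

How often such an estimate holds was counted on some computed cases of the class; for further cases it may hold less often.

The def2-SVP basis is too small for the bonds of oxidised sulfur. B3LYP-D3(BJ)/def2-SVP puts this step's reaction energy too high: on the same geometries ωB97M-V/def2-TZVP gives +10.6 kcal/mol.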